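Let us put the step on the board: `c1(cccc(C)c1C(=O)N(C[CH:6]=[CH2:2])c1[c:4]c(no1)C)C>>C(=O)(N1C[CH:6][CH2:2][c:4]2c(noc21)C)c1c(C)cccc1C`. We begin with the neighbours of the reacting atoms. C4 is a ring carbon of the isoxazole and carries the radical. Beside it stand the ring carbon with the methyl group and the ring carbon with the amide nitrogen. C2 is the terminal methylene of the allyl group, and C6 is the inner alkene carbon. That same nitrogen also bears a benzoyl group with two ortho methyl groups. So C2-C4 forms and C2-C6 drops to a single bond, and the product carries its radical at C6.

The drawing shows an attack of an aryl radical on an allyl group that makes a six-membered ring.

What should we look for? The forecaster reasoned that a radical of this aryl kind would be very reactive. It reasoned that gaining a strong sigma bond for a pi bond should make the step strongly exothermic. The forecaster concluded that the transition state should be early, with a long forming bond. The forecaster thought the tether would be short for this closure and that the alkene would have to twist. It expected a further cost from the amide nitrogen and the benzoyl group, which should restrict rotation. The forecaster judged that these effects would raise the barrier only moderately above that of an untethered addition.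

Now we turn to the saddle point. The optimised structure has C2-C4 at 2.38 Å at the saddle and C2-C6 at 1.34 Å at the saddle point. The forecast of 2.28 Å for C2-C4 ended up 0.10 Å too short. For the two outer pictures, we write down C2-C6 at 1.32 Å at the path's start and C2-C6 at 1.49 Å at the product end of the path, beside C2-C4 measuring 1.49 Å at the path's end.

Next we need the energies, and the zero is the path's first minimum, in gas-phase electronic energy. The coordinates and energies were taken from OrbMol v2, which is a neural network potential. The climb comes out as a 4.9 kcal/mol barrier. The blind forecast of 8.0 kcal/mol for the barrier lay 3.1 kcal/mol too high. For the product side, the computation returns a reaction energy that comes to -44.0 kcal/mol between the path's two minima. The path started from a single starting conformer. The potential mimics ωB97M-V with def2-TZVPD.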